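The forecaster could see the structures and the list of bonds that change, and it could see nothing of the calculation's numbers. Here are those structures for you: `c1c(/[C:2]([O:6][CH2:1][CH:5]=[CH2:9])=[CH:7]\Cn2cncc2)c2ccccc2c(F)c1>>c1c2c(F)ccc(c2ccc1)[C:2]([C@@H:7](Cn1cncc1)[CH2:9][CH:5]=[CH2:1])=[O:6]`. What do you read off them? In the reactant, O6 links C2 to C1 of the allyl group. C2 carries the fluoronaphthyl ring and is double-bonded to C7, and C7 bears the imidazolylmethyl group. This is the Claisen rearrangement of an allyl enol ether. Which bonds change? C9-C7 forms and C1-O6 breaks. O6-C2 turns into a double bond and C2-C7 turns into a single bond. C5-C1 turns into a double bond and C9-C5 becomes single.

What barrier should you expect? The forecaster reasoned from the unsubstituted parent. It expected the aryl group on C2 to lower the barrier somewhat. It thought this group could stabilise the fragment that emerges as C1-O6 loosens. It also reasoned that the peri hydrogen would twist the naphthyl ring and limit that conjugation. It judged that the substituent on C7 would have a small net effect. It expected the remote imidazole to add a weak polar effect at most. And the two lengths? The forecaster expected C1-O6 to stretch slightly beyond the parent's value because the aryl group should favour a more dissociative character. It expected C9-C7 to remain long because the substituted C7 should keep it from closing.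

Now to the calculation. Both geometries and energies rest on the neural network potential OrbMol v2. Gas-phase electronic energy is meant, counted from the minimum at the start of the path. How high is this step? The calculation returns a barrier of 32.9 kcal/mol; the blind forecast of 26.5 kcal/mol for the barrier proved 6.4 kcal/mol too low. And the step as a whole comes with a -15.9 kcal/mol reaction energy between the path's two minima. A single initial conformer underlies the barrier.

What do the bonds look like at the saddle point? The Wiberg bond orders stem from GFN2-xTB. Around C2 you find a bond order of 1.44 for C2-C7 at the transition state and a bond order of 1.37 for O6-C2. In the allyl part stand a bond order of 1.37 for C5-C1 and a bond order of 1.54 for C9-C5. The two bonds that are made and broken carry a bond order of 0.34 for C9-C7 and a bond order of 0.45 for C1-O6.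

Take the breaking bond in ångströms: the optimised structures have C1-O6 measuring 1.43 Å at the start of the path and C1-O6 at 1.89 Å at the transition state. The guess of 2.00 Å for C1-O6 came out 0.11 Å too long. What about the forming bond? Here the computed structures show C9-C7 measuring 1.54 Å at the path's product end and C9-C7 at 2.23 Å at the saddle. The forecast of 2.30 Å for C9-C7 proved 0.07 Å too long. The potential was trained to match ωB97M-V with def2-TZVPD. The energy of the saddle point was lowered by three tenths of a kcal/mol, a shift fitted to DFT on steps of this kind.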